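`CCOC(=O)/[CH:6]=[CH:9]/C=C(\C)CCC=C(C)C.o1[cH:1][cH:2][cH:4][cH:8]1`

Which new carbon-carbon bond is the tighter one at the transition state, C9-C1 or C6-C8? Let us write the reaction on the board and read it slowly: `CCOC(=O)/[CH:6]=[CH:9]/C=C(\C)CCC=C(C)C.o1[cH:1][cH:2][cH:4][cH:8]1>>CCOC(=O)[C@@H:6]1[C@@H:9](/C=C(\C)CCC=C(C)C)[C@@H:1]2O[C@H:8]1[CH:4]=[CH:2]2`. Read left to right, the step is a Diels-Alder reaction.

Take the substrate. C6 and C9 are the two carbons of the alkene that reacts. C6 carries the ester group, and C9 carries the rest of the chain, which begins with another carbon-carbon double bond. A further double bond near the tail of the chain is untouched as drawn. In the furan, C1 and C8 are the two carbons bonded to the ring oxygen, and C2 and C4 lie between them.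

Reading across the arrow, C9-C1 forms and C6-C8 forms. C6-C9 becomes a single bond, as do C1-C2 and C4-C8, and C2-C4 becomes double. The furan oxygen keeps its bonds to C1 and C8 and becomes a bridge in the product.

The two ends of the alkene differ: one bears the ester group, the other the chain. Do the two new bonds have the same length at the transition state? How far have the old bonds moved between double and single? Which partner hands charge to which? And how high is the barrier? Energies and geometries stem from OrbMol v2 (a neural network potential). The potential was trained to match ωB97M-V/def2-TZVPD. A small network trained on related steps at the potential's target DFT level corrected both geometries and energies.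

Now the transition state itself. C6-C8 in the transition state, 2.13 Å, is longer than C9-C1, 2.06 Å. For scale, the finished bonds show C9-C1 of length 1.56 Å in the path's last minimum and C6-C8 at 1.56 Å at the path's end.

GFN2-xTB gave charges and Wiberg bond orders. The two new bonds carry a bond order of 0.39 for C9-C1 at the saddle and a bond order of 0.35 for C6-C8. The reacting alkene of the substrate shows a bond order of 1.37 for C6-C9. Around the furan ring we find a bond order of 1.28 for C1-C2, a bond order of 1.57 for C2-C4 and a bond order of 1.30 for C4-C8.

Next, the question of charge. The furan has given up electron density at the transition state, and the substrate has taken up electron density at the transition state.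

We turn to the energies. For what comes now, counting starts at the partners' complex, with gas-phase electronic energy. In the calculation this step carries a 26.9 kcal/mol barrier. And where does the step finish? The calculation places it at a reaction energy that comes to -3.3 kcal/mol, between the two end minima. The start is one located arrangement of the partners, in one conformer, which need not be the lowest. The carbonyl group on the alkene lies away from the diene (exo), and the other approach is not told here.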